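The step `C[O:6][CH:4](C)[C:5](C)(N)[CH2:9]N>>C[O:6][C:5](C)(N)[CH:4](C)[CH2:9]N` starts from a molecule with a methoxy group on C4 and an aminomethyl group on the neighbouring carbon C5. A carbon-carbon bond forms, a carbon-oxygen bond forms, a carbon-carbon bond breaks and a carbon-oxygen bond breaks: this pattern the step shares with the other members of its class, steps that start from one molecule, all from two public data sets, all recomputed alike. The sorting looks at the changing bonds and at which of them share an atom, at nothing beyond in the molecule; the members hold up to 10 non-hydrogen atoms. The reactant `C[O:6][CH:4](C)[C:5](C)(N)[CH2:9]N` is an open chain with no ring and no formal charge, and it holds one ether oxygen and two amino groups. C4 bears one hydrogen, a methyl group and the oxygen O6, which carries the methyl group of the ether. C5 bears a methyl group, an amino group and the methylene carbon C9, and C9 carries the other amino group. The reacting atoms are the two neighbouring carbons C4 and C5, with O6 attached to the one and C9 attached to the other. In this step C5-C9 breaks and C4-O6 breaks, while C4-C9 forms and C5-O6 forms. At the saddle point C4, C5, O6 and C9 form a ring of four atoms. In the product `C[O:6][C:5](C)(N)[CH:4](C)[CH2:9]N`, C5 bears the methoxy group beside its methyl and amino groups, and C4 bears the aminomethyl group beside its hydrogen and methyl group. Geometries from B3LYP-D3(BJ)/def2-SVP; on them electronic energies in the gas phase, barriers from the minimum at the reactant end of the path. This step's barrier is 85.7 kcal/mol at M06-2X/def2-TZVP and 84.8 kcal/mol at ωB97M-V/def2-TZVP: it moves by -0.9 kcal/mol. For that change the class's median is -1.0 kcal/mol over 95 steps computed alike; eight of ten lie between -2.8 kcal/mol and -0.1 kcal/mol; this step lies inside that span. Here the allowance outweighs the class's median move, -1.0 kcal/mol; for a next step of this class computed alike, add the class's median to its barrier at M06-2X/def2-TZVP and allow 1.8 kcal/mol either way for the barrier at ωB97M-V/def2-TZVP: the sum lay that near in eight of ten or more of the steps counted. Taken as it is, this step's barrier at M06-2X/def2-TZVP misses the one at ωB97M-V/def2-TZVP by 0.9 kcal/mol; the sum with the median, 84.7 kcal/mol, is 0.1 kcal/mol off, within the allowance. This step is one of the 95 steps counted.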